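`C[C@H:8]([C:5]#N)[C@@H:6](O)[C:4](=O)O`

How far, and which way, is the barrier of the step below corrected, and what margin belongs on a further step of its class?

The ring of atoms in which the bonds change is C4, C5, C8 and C6, four atoms at the saddle point of `C[C@H:8]([C:5]#N)[C@@H:6](O)[C:4](=O)O>>C/[CH:8]=[CH:6]\O.N#[C:5][C:4](=O)O`. In this step, as in every member of its class, a carbon-carbon bond forms, two carbon-carbon bonds break and a carbon-carbon single bond becomes a double bond; the members are steps that start from one molecule, all from two public data sets and recomputed here. The sorting looks at the changing bonds and at which of them share an atom, at nothing beyond in the molecule; the members hold up to 10 non-hydrogen atoms.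

The reactant is an open-chain carboxylic acid, and C4 is its carboxyl carbon, bearing a carbonyl oxygen and a hydroxyl group. C6 is bonded to C4 and carries a hydroxyl group and one hydrogen. C8 is bonded to C6 and carries a methyl group, one hydrogen and a cyano group, whose carbon is C5. C6 and C8 are both stereocentres as drawn, and C4 and C5 are unbonded, with C6 and C8 between them in the chain. In this step the C6-C4 bond breaks, the C8-C5 bond breaks and the C4-C5 bond forms, while the C6-C8 bond rises to a double bond. One molecule gives two. The enol `C/[CH:8]=[CH:6]\O` has the new double bond, with a hydroxyl group and a hydrogen on C6 and a methyl group and a hydrogen on C8, the methyl and hydroxyl groups standing on the same side as drawn. The second product, `N#[C:5][C:4](=O)O`, is a carboxylic acid whose carboxyl carbon C4 now bears the cyano carbon C5 directly.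

Both barriers count from the minimum at the reactant end of the path, at B3LYP-D3(BJ)/def2-SVP, with geometries and harmonic frequencies of that level, as an ideal gas at 298.15 K and 1 atm; in this class one molecule passes through the saddle point. To the electronic barrier are added the changes in zero-point energy and thermal enthalpy and the entropy term, which is minus the temperature times the change in entropy. This step has an electronic barrier of 92.4 kcal/mol; in free energy it stands at 89.0 kcal/mol: a correction of -3.4 kcal/mol. 406 of this class's steps give a median correction of -2.1 kcal/mol; their middle four fifths span -3.5 kcal/mol to -1.0 kcal/mol; the step told here lies inside that range. With only the electronic barrier of a further step in hand: take off 2.1 kcal/mol, keep 1.4 kcal/mol as margin; at least four of five counted steps lay inside. Applied here the rule yields 90.3 kcal/mol, the calculation 89.0 kcal/mol; that leaves 1.3 kcal/mol, which is inside the margin.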